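`C[c:8]1[n:6][n:5][cH:11][n:2][n:1]1.c1cncc([C:3]#[CH:7])c1`

One position varies: the group on C3 of the alkyne. Five groups are tried there: 3-pyridyl, isopropyl, dimethoxyboryl, tert-butyl and trimethylsilyl. I write out one member to fix the atoms: `C[c:8]1[n:6][n:5][cH:11][n:2][n:1]1.c1cncc([C:3]#[CH:7])c1>>C[C@@:8]12[N:6]=[N:5][C@@H:11]([N:2]=[N:1]1)[C:3](c1cccnc1)=[CH:7]2`.

The partner is the same each time. It is `C[c:8]1[n:6][n:5][cH:11][n:2][n:1]1`, a six-membered ring of four nitrogens and two carbons, with a methyl group on C8 and a hydrogen on C11. The alkyne in this member is `C#Cc1cccnc1`.

What must happen in all five? Two bonds form, C8-C7 and C11-C3. The two alkyne carbons bridge the ring from C8 to C11. In the product, C3 and C7 are joined by a double bond. N1-N2 rises to a double bond, and N6-N5 does too. C8-N1, C8-N6, N2-C11 and N5-C11 each drop to a single bond.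

Where does the difference sit? Always on C3, directly on a reacting atom, the alkyne carbon that meets C11. C7 carries its hydrogen in every member and meets C8, the carbon with the methyl group.

I sort the groups by the atom bound to C3. That atom is carbon in 3-pyridyl, isopropyl and tert-butyl, boron in dimethoxyboryl, and silicon in trimethylsilyl. Among the three carbon groups, the attached carbon is a ring atom in 3-pyridyl, carries two methyl groups in isopropyl and three in tert-butyl.

Two questions now. How high is each barrier? What else changes from group to group along with it?

Heights need a convention, and I fix it now: unless the sentence names something else, read every energy as electronic energy at ωB97M-V/def2-TZVP on geometries from B3LYP-D3(BJ)/def2-SVP in the gas phase and every barrier as measured from the separated molecules.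

The calculation gives a barrier for the 3-pyridyl member of 18.2 kcal/mol in electronic energy above the separated molecules at ωB97M-V/def2-TZVP//B3LYP-D3(BJ)/def2-SVP in the gas phase.

Next to it I set another pair: the barrier in electronic energy above the separated molecules at ωB97M-V/def2-TZVP//B3LYP-D3(BJ)/def2-SVP in the gas phase for the isopropyl member, 16.6 kcal/mol, and that for the dimethoxyboryl member, 15.7 kcal/mol, are about the same.

The remaining two go side by side as well: the barrier in electronic energy above the separated molecules at ωB97M-V/def2-TZVP//B3LYP-D3(BJ)/def2-SVP in the gas phase for the trimethylsilyl member, 15.6 kcal/mol, is lower than that for the tert-butyl member, 17.5 kcal/mol.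

Computed, the five members cover a range of 2.6 kcal/mol between the lowest and the highest value of the barrier in electronic energy above the separated molecules at ωB97M-V/def2-TZVP//B3LYP-D3(BJ)/def2-SVP in the gas phase in the series.

Now the reaction energies. The calculation ranks them, in rising order of the reaction energy in electronic energy between the separate, relaxed molecules of the two sides at ωB97M-V/def2-TZVP//B3LYP-D3(BJ)/def2-SVP in the gas phase: the tert-butyl member, -40.3 kcal/mol, and the isopropyl member, -40.0 kcal/mol, and the 3-pyridyl member, -39.3 kcal/mol, about the same; the dimethoxyboryl member, -36.0 kcal/mol; the trimethylsilyl member, -34.4 kcal/mol.

Does the reaction energy go along with the barrier here?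

Among the five members, in every pair that differs in both, the lower barrier in electronic energy above the separated molecules at ωB97M-V/def2-TZVP//B3LYP-D3(BJ)/def2-SVP in the gas phase goes with the higher reaction energy between the separate, relaxed molecules of the two sides; in one further pair the barrier differs though the reaction energy does not.

I leave the energies and turn to the atoms. One convention comes with that: by bond order is meant the Wiberg bond order in the IAO basis, by charge the IAO charge, at B3LYP-D3(BJ)/def2-SVP.

How far has the reaction come at the saddle point? The transition state is early in all five members.

I take the tert-butyl member for the two new bonds. C8-C7 and C11-C3 are about equally far along at the transition state of the tert-butyl member, and the two forming bonds have made 30% of their change in bond order on average at the transition state of the tert-butyl member.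

Now the charges on the two alkyne carbons, across all five. I start with C7, the carbon with the hydrogen. In rising order of the charge on C7 at the transition state: the isopropyl member, -0.21 e, and the tert-butyl member, -0.21 e, about the same; the 3-pyridyl member, -0.18 e, and the dimethoxyboryl member, -0.17 e, and the trimethylsilyl member, -0.17 e, about the same.

Then C3, the carbon with the group on it. In rising order of the charge on C3 at the transition state: the trimethylsilyl member, -0.28 e; the dimethoxyboryl member, -0.11 e; the 3-pyridyl member, 0.01 e, and the isopropyl member, 0.01 e, and the tert-butyl member, 0.01 e, about the same.

Does the charge on C3 go along with the barrier here?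

Among the five members, in every pair that differs in both, the lower barrier in electronic energy above the separated molecules at ωB97M-V/def2-TZVP//B3LYP-D3(BJ)/def2-SVP in the gas phase goes with the more negative charge on C3 at the transition state; in one further pair the barrier differs though that charge does not.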